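In the step `CC[C:4](=O)[N:1](C)/[CH:5]=[N:6]/COC>>CC[C:4](=O)[N:6](COC)/[CH:5]=[N:1]/C`, the bond C4-N6 has to form and the bond C4-N1 has to break. The step drawn here, read from left to right, is a 1,3-shift of an acyl group between the two nitrogens of an amidine. C4 is the carbonyl carbon of the acyl group; it starts on N1, the nitrogen that carries the methyl group, and ends on N6, the nitrogen that carries the methoxymethyl group. C5, the one carbon between the two nitrogens, bears a hydrogen and stays bonded to both of them. The drawn structures also relocate the double bond of this unit: N1-C5 rises to a double bond and C5-N6 drops to a single bond. The methyl group and the methoxymethyl group keep their places on their nitrogens throughout, and reactant and product are isomers.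

The saddle point between these two structures and the minima on both sides were optimised at B3LYP-D3(BJ)/def2-SVP in the gas phase; every other level named below is a single point on those structures. How high does the saddle point stand above the reactant? How far does that height differ from one level to the next? And how far apart do reactant and product lie at each level? The level is B3LYP-D3(BJ)/def2-SVP in the gas phase, the energies are given in electronic energy and a barrier is counted from the reactant at its lowest located minimum, unless something else is named.

Three single points stand beside the level of the optimisation. B3LYP/def2-SVP keeps the basis set of the optimisation, and for this level, from B3LYP-D3(BJ)/def2-SVP to B3LYP/def2-SVP//B3LYP-D3(BJ)/def2-SVP the barrier, counted from the reactant at its lowest located minimum, moves by 0.8 kcal/mol: the two values count as about the same; both barriers are in electronic energy in the gas phase. Next in line, B3LYP-D3(BJ)/def2-TZVP keeps the functional and takes another basis set; here, from B3LYP-D3(BJ)/def2-SVP to B3LYP-D3(BJ)/def2-TZVP//B3LYP-D3(BJ)/def2-SVP the barrier, counted from the reactant at its lowest located minimum, moves by 0.2 kcal/mol: the two values count as about the same; both barriers are in electronic energy in the gas phase. M06-2X/6-31G(d) has a functional and a basis set of its own; with it, from B3LYP-D3(BJ)/def2-SVP to M06-2X/6-31G(d)//B3LYP-D3(BJ)/def2-SVP the barrier, counted from the reactant at its lowest located minimum, rises by 3.5 kcal/mol; both barriers are in electronic energy in the gas phase.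

The barriers themselves come in the same order. The optimised saddle point carries a barrier of 37.7 kcal/mol at B3LYP-D3(BJ)/def2-SVP in the gas phase, in electronic energy, above the reactant at its lowest located minimum. The single point that keeps the basis set gives a barrier of 38.5 kcal/mol at B3LYP/def2-SVP//B3LYP-D3(BJ)/def2-SVP in the gas phase, in electronic energy, above the reactant at its lowest located minimum. The single point that keeps the functional gives a barrier of 37.9 kcal/mol at B3LYP-D3(BJ)/def2-TZVP//B3LYP-D3(BJ)/def2-SVP in the gas phase, in electronic energy, above the reactant at its lowest located minimum. The remaining single point gives a barrier of 41.2 kcal/mol at M06-2X/6-31G(d)//B3LYP-D3(BJ)/def2-SVP in the gas phase, in electronic energy, above the reactant at its lowest located minimum.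

Now the two ends of the path, where the acyl group sits on N1 and on N6. The optimised minima are separated by a reaction energy of 0.8 kcal/mol at B3LYP-D3(BJ)/def2-SVP in the gas phase, in electronic energy, between the reactant and the product, each at its lowest located minimum. The first single point gives a reaction energy of 0.6 kcal/mol at B3LYP/def2-SVP//B3LYP-D3(BJ)/def2-SVP in the gas phase, in electronic energy, between the reactant and the product, each at its lowest located minimum. The second gives a reaction energy of 0.8 kcal/mol at B3LYP-D3(BJ)/def2-TZVP//B3LYP-D3(BJ)/def2-SVP in the gas phase, in electronic energy, between the reactant and the product, each at its lowest located minimum. The third gives a reaction energy of 1.5 kcal/mol at M06-2X/6-31G(d)//B3LYP-D3(BJ)/def2-SVP in the gas phase, in electronic energy, between the reactant and the product, each at its lowest located minimum.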